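What can be said about the barrier of this rearrangement before anything is computed for the molecule itself? The drawings come first.

What is the starting structure? The reactant `O[c:2]1[nH][n:7][cH:3][cH:9]1` is one ring of five atoms: two neighbouring nitrogens and three carbons. C2 carries the oxygen substituent and is bonded to the nitrogen that bears a hydrogen and to C9. N7 is the other nitrogen, and it is bonded to C3. C3 and C9 are bonded to one another.

What does the product look like? In `O[C:2]12N[N:7]1[CH:3]=[CH:9]2` the same atoms are there, but C2 and N7, which stood across the ring from one another, are now joined. So the ring is divided in two. One part holds C2, N7 and the nitrogen with the hydrogen. The other part holds C2, N7, C3 and C9.

Which bonds must change? One bond forms, C2-N7, and nothing breaks. Nothing leaves the molecule and nothing is added to it. In the product C3 and C9 are drawn with a double bond between them, and C2 has four single bonds.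

Where does the new bond close? At the saddle point the reacting atoms C2 and N7 form a ring of three atoms together with the nitrogen that bears the hydrogen. As for its place on the path, this is a central transition state.

How high is the climb for this molecule? A convention is needed before the answer: energies are given in electronic energy at ωB97M-V/def2-TZVP//B3LYP-D3(BJ)/def2-SVP in the gas phase, unless something else is named, and a barrier is counted from the minimum at the reactant end of the path. For the ring closure drawn above the calculation finds a barrier of 91.6 kcal/mol in electronic energy above the minimum at the reactant end of the path at ωB97M-V/def2-TZVP//B3LYP-D3(BJ)/def2-SVP in the gas phase. Where does the bicyclic product lie? The two ends of the path are separated by a reaction energy of 77.2 kcal/mol in electronic energy between the minima at the two ends of the path at ωB97M-V/def2-TZVP//B3LYP-D3(BJ)/def2-SVP in the gas phase.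

Which relatives can serve for an estimate, and what do the members share? The members of the class share this much: C2-N7 forms, and C2-C9 and C3-C9 and C3-N7 change their bond order, from one reactant molecule, in the RGD1 data set, computed anew at B3LYP-D3(BJ)/def2-SVP. Nothing else is shared by rule. The numbers of the class are counted over the 43 reactions of this class from the RGD1 data set that we have computed anew, each with a path of our own that joins its two ends.

Where do their barriers lie? The anchor is a median barrier of the class of 95.5 kcal/mol in electronic energy above the minimum at the reactant end of the path. The spread around it is marked by a 10th-percentile barrier of the class of 81.3 kcal/mol and a 90th-percentile barrier of the class of 104.3 kcal/mol. On the side of the products stands a median reaction energy of the class of 72.7 kcal/mol in electronic energy.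

What does that give for the present molecule, when it is kept out of the count? Here the class card's estimate of 95.5 kcal/mol for the barrier in electronic energy above the minimum at the reactant end of the path at ωB97M-V/def2-TZVP//B3LYP-D3(BJ)/def2-SVP in the gas phase, made without this reaction, came out 3.9 kcal/mol too high.

How good is such an estimate across the set? The test by leaving out gives a mean absolute error of 6.6 kcal/mol for the card's own estimate of the barrier in electronic energy (the median of the other members), each member left out in turn. In the same test, for 23% of the members the left-out estimate lies within two kcal/mol of the calculated barrier.

Can the geometry of the saddle point be estimated in the same way? The set has a median C2-N7 length of 1.88 Å at the transition states of the class. The optimised saddle point of this reaction has C2-N7 measuring 1.80 Å at the transition state. For the length, the class card's estimate of 1.88 Å for C2-N7 at the transition state, made without this reaction, came out 0.08 Å too long.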